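`C/[N:7]=[N+:3](\C)[N-:2]C(=O)C(F)(F)F.Cl[C:9]#[CH:5]`

What does changing the group on N2 from isopropyl to trifluoroacetyl do to the barrier of this ring closure?

Let us begin with the drawings. The trifluoroacetyl member reacts as `C/[N:7]=[N+:3](\C)[N-:2]C(=O)C(F)(F)F.Cl[C:9]#[CH:5]>>C[N:7]1[N:3](C)[N:2](C(=O)C(F)(F)F)[C:9](Cl)=[CH:5]1`, and the isopropyl member starts from `C/[N:7]=[N+:3](\C)[N-:2]C(C)C` with the partner `[CH:5]#[C:9]Cl`. In both members, N7 and N3 each carry a methyl group, C9 carries the chlorine and C5 carries the hydrogen. The one group that varies stands directly on N2, a reacting atom. N2-C9 forms at that end of the chain and N7-C5 forms at the other end. The drawn product ring has five atoms.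

From these structures the forecaster reasoned that the isopropyl group would leave the negative charge localised on N2 and keep that nitrogen nucleophilic. It reasoned that the trifluoroacetyl group would pull that charge into the carbonyl and stabilise the separated dipole. That stabilisation should be largely given up as N2 begins bonding to C9. The forecaster concluded that the isopropyl member would have the clearly lower barrier, and it judged that the gap would be clear.

What follows is electronic energy at ωB97M-V/def2-TZVP on geometries from B3LYP-D3(BJ)/def2-SVP in the gas phase wherever nothing else is named, with each barrier counted from the separated molecules. On the order of the two members, the blind forecast that the isopropyl member would have the lower barrier does not hold: the barrier in electronic energy above the separated molecules at ωB97M-V/def2-TZVP//B3LYP-D3(BJ)/def2-SVP in the gas phase for the trifluoroacetyl member, 13.9 kcal/mol, is lower than that for the isopropyl member, 16.4 kcal/mol. As for the size of the gap, the blind forecast of 6.0 kcal/mol for the gap by which the isopropyl member would lie below the other, both barriers taken in electronic energy above the separated molecules at ωB97M-V/def2-TZVP//B3LYP-D3(BJ)/def2-SVP in the gas phase, came out 8.5 kcal/mol too large. In the calculation, the barrier in electronic energy above the separated molecules at ωB97M-V/def2-TZVP//B3LYP-D3(BJ)/def2-SVP in the gas phase of the isopropyl member lies 2.5 kcal/mol above that of the trifluoroacetyl member.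

Now we can look inside each transition state. The charges are IAO charges and the bond orders are of Wiberg's kind, in the IAO basis, at B3LYP-D3(BJ)/def2-SVP. Take the two new bonds one at a time, N2-C9 and then N7-C5, starting from the atom that carries the changed group. Looking at these bonds and at the atoms N2 and C5, the two members are about the same in the share of its change in bond order that N7-C5 has made, the share of its change in bond order that N2-C9 has made, the charge on N2 and the charge on C5, all at the transition state. The transition state is early in both members, and at the transition state of the isopropyl member, N7-C5 and N2-C9 are about equally far along.

At the end of the step, the reaction energy in electronic energy between the separate, relaxed molecules of the two sides at ωB97M-V/def2-TZVP//B3LYP-D3(BJ)/def2-SVP in the gas phase for the isopropyl member, -61.4 kcal/mol, is higher than that for the trifluoroacetyl member, -63.2 kcal/mol.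

Back at the transition states, two reacting atoms remain to be examined. On N7, the charge on N7 at the transition state of the trifluoroacetyl member, -0.18 e, is more positive than that at the transition state of the isopropyl member, -0.23 e. On C9, the charge on C9 at the transition state of the isopropyl member, -0.15 e, is more negative than that at the transition state of the trifluoroacetyl member, -0.09 e.

Does the charge on N7 go along with the barrier in this pair?

In this pair the lower barrier in electronic energy above the separated molecules at ωB97M-V/def2-TZVP//B3LYP-D3(BJ)/def2-SVP in the gas phase goes with the less negative charge on N7 at the transition state.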